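`O=[S:1]1(=O)[CH2:2][CH:4]=[CH:6][C:8](c2ccc(Cl)cc2)=[CH:9][CH2:7]1>>O=[S:1]=O.Clc1ccc(/[C:8](=[CH:6]/[CH:4]=[CH2:2])[CH:9]=[CH2:7])cc1`

`O=[S:1]1(=O)[CH2:2][CH:4]=[CH:6][C:8](C2CCC2)=[CH:9][CH2:7]1>>O=[S:1]=O.C1CC(/[C:8](=[CH:6]/[CH:4]=[CH2:2])[CH:9]=[CH2:7])C1`

As drawn, from left to right, either reaction is a cheletropic loss of sulfur dioxide from a 2,7-dihydrothiepine 1,1-dioxide to a hexa-1,3,5-triene whose middle double bond is cis along the chain.

Both the 4-chlorophenyl member and the cyclobutyl member start from the same skeleton: a seven-membered ring of six carbons and one sulfur, with two oxygens on the sulfur. Going round the ring, S1 is bonded to the methylene carbon C2, then come C4 and C6, joined by a double bond, then C8 and C9, joined by another double bond, then the methylene carbon C7, which is bonded to S1.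

In both reactions two bonds break, C2-S1 and C7-S1, and no bond forms between atoms that were apart. The double bonds shift along the carbons: C2-C4, C6-C8 and C9-C7 each rise to a double bond, while C4-C6 and C8-C9 each drop to a single bond.

The one group that differs stands on C8. In the 4-chlorophenyl member this group is a benzene ring carrying chlorine opposite its point of attachment; in the cyclobutyl member it is a saturated ring of four carbons, attached through one of them. Neither breaking bond touches C8, but C6-C8 and C8-C9 both end on it. C9 stands between C8 and C7, and C6 and C4 stand between C8 and C2.

The products are sulfur dioxide, the same in both, and an open triene that keeps the group on C8, with C2 and C7 as its methylene ends.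

Electronic energy and the level B3LYP-D3(BJ)/def2-SVP apply to every barrier here; no structure is optimised anew in the solvent model: the geometries are the gas-phase ones; both members' barriers are counted from the reactant at its lowest located minimum; no lower barrier is named where the two lie within 1.0 kcal/mol.

The barriers in the gas phase are 23.3 kcal/mol for the 4-chlorophenyl member and 21.4 kcal/mol for the cyclobutyl member; the gap is 1.9 kcal/mol, and the lower barrier is the cyclobutyl member's.

In a conductor-like polarizable continuum model of acetonitrile the calculation gives 23.9 kcal/mol for the 4-chlorophenyl member and 22.2 kcal/mol for the cyclobutyl member; the cyclobutyl member's is the lower by 1.7 kcal/mol.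

Between the gas phase and the conductor-like model of acetonitrile the two barriers move by +0.6 kcal/mol (the 4-chlorophenyl member) and +0.8 kcal/mol (the cyclobutyl member); with its sign, as the cyclobutyl member's barrier less the 4-chlorophenyl member's, the gap reads -1.9 kcal/mol and then -1.7 kcal/mol: a move of 0.2 kcal/mol.

With 128 pairs of 92 reactions of this class counted, a barrier's move has a median size of 1.2 kcal/mol, a gap's move one of 0.3 kcal/mol, and eight of ten gaps move by no more than 0.6 kcal/mol; among the 67 pairs with a called gap in the gas phase the order is the same in the conductor-like model of acetonitrile for 61, the other way round for none and too close to call for 6; this pair is among those counted.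

If a further pair of this class is in question, the gap in the conductor-like model of acetonitrile is usually found within 0.6 kcal/mol of the gap in the gas phase; a barrier by itself moves by 1.2 kcal/mol in the median, at least twice as far as a gap (0.3 kcal/mol); the 0.6 kcal/mol comes from the spread of the gaps' moves and says nothing of the error of the continuum model.

This pair's own move of the gap, 0.2 kcal/mol, lies within the 0.6 kcal/mol that covers eight cases of ten; the pair's order holds: the cyclobutyl member has the lower barrier in the gas phase and in the conductor-like model of acetonitrile.

How often such an estimate holds was counted on some computed cases of the class; for further cases it may hold less often.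

With the geometries unchanged, a better level, ωB97M-V/def2-TZVP, gives gas-phase barriers of 40.1 kcal/mol for the 4-chlorophenyl member and 38.6 kcal/mol for the cyclobutyl member.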